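The reaction as drawn, `O=CC[OH:5].O=[C:7](O)[CH3:9]>>O=CC[O:5][C:7](=O)O.[CH4:9]`, pairs a hydroxyl group on a methylene carbon next to a formyl group with a carboxyl carbon that bears a methyl group. A carbon-hydrogen bond forms, a carbon-oxygen bond forms, a carbon-carbon bond breaks and a hydrogen-oxygen bond breaks: this step and the other members of its class, steps that start from two molecules, taken from a public data set and computed anew, share this pattern of bonds. The class takes in which changing bonds share an atom and leaves out all else in a structure; in size the members go up to 10 non-hydrogen atoms. One reactant, `O=CC[OH:5]`, is glycolaldehyde, a chain of two carbons with the formyl group at one end and the hydroxyl group at the other. Its oxygen O5 carries H5 and the methylene carbon. The other reactant, `[CH3:9][C:7](=O)O`, is acetic acid. Its carboxyl carbon C7 bears a doubly bonded oxygen, a hydroxyl group and the methyl carbon C9, and C9 carries three hydrogens of its own. The reactants are separate molecules, so O5 and C7 share no bond as drawn, and neither do H5 and C9. In the step O5-H5 breaks and C9-C7 breaks, while H5-C9 forms and O5-C7 forms. H5 exchanges O5 for C9, and C7 exchanges C9 for O5. At the saddle point O5, H5, C9 and C7 form a ring of four atoms. New in `O=CC[O:5][C:7](=O)O` is the O5-C7 bond, which leaves C7 bearing three oxygens and no carbon, as in a monoester of carbonic acid. The new H5-C9 bond gives C9 its fourth hydrogen in methane, `C`. The geometries come from B3LYP-D3(BJ)/def2-SVP; the barriers, electronic energies in the gas phase, count from the separated molecules. 75.5 kcal/mol at B3LYP/def2-SVP, 70.7 kcal/mol at B3LYP-D3(BJ)/def2-SVP: this step's barrier moves by -4.8 kcal/mol between the two. Of its class 69 steps are computed alike: for them that move has a median of -4.2 kcal/mol, and eight of ten lie between -5.2 kcal/mol and -3.4 kcal/mol: this step lies inside that span. For a next step of this class computed alike, add the class's median to its barrier at B3LYP/def2-SVP and allow 1.0 kcal/mol either way for the barrier at B3LYP-D3(BJ)/def2-SVP: it held in eight of ten or more of these steps. Taken as it is, this step's barrier at B3LYP/def2-SVP misses the one at B3LYP-D3(BJ)/def2-SVP by 4.8 kcal/mol; with the median added it reads 71.3 kcal/mol and misses by 0.6 kcal/mol: within the allowance. The 69 steps counted include this step.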